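Both reactants, `CO[C:5]1=[N:6][C@H:2](C2OCCO2)[CH2:8]1` and `CO[C:5]1=[N:6][C@@H:2](C(=O)N(C)C)[CH2:8]1`, are four-membered rings with a methoxy group on one ring carbon. That carbon is C5, doubly bonded to N6 and singly bonded to the ring methylene C8, and C2 closes the ring between N6 and C8. C2 carries the group that differs: a dioxolanyl group in one member, a dimethylcarbamoyl group in the other. In the ring opening C8-C2 breaks, C8-C5 rises to a double bond, N6-C2 rises to a double bond and C5-N6 drops to a single bond. The varied group therefore sits on an atom that loses a bond.

What should this change do to the barrier? The forecaster pictured C2 turning planar at the transition state with a developing p orbital. It reasoned that the amide carbonyl of the dimethylcarbamoyl group could share conjugation with that orbital. It thought that the breaking C8-C2 bond could also mix with the carbonyl antibonding orbital. The forecaster judged that the dioxolanyl group would offer only weak help through its two oxygens and act like a saturated alkyl group. The forecaster expected the dimethylcarbamoyl member to have the lower barrier and guessed a definite size for the gap.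

Barriers are counted from the reactant at its lowest located minimum; unless something else is named they are given in electronic energy, in the gas phase, at ωB97M-V/def2-TZVP//B3LYP-D3(BJ)/def2-SVP. On the ordering of the two barriers, the blind forecast that the dimethylcarbamoyl member would have the lower barrier does not hold: the barrier in electronic energy above the reactant at its lowest located minimum at ωB97M-V/def2-TZVP//B3LYP-D3(BJ)/def2-SVP in the gas phase for the 1,3-dioxolan-2-yl member, 41.4 kcal/mol, is lower than that for the dimethylcarbamoyl member, 42.8 kcal/mol. In the calculation, the barrier in electronic energy above the reactant at its lowest located minimum at ωB97M-V/def2-TZVP//B3LYP-D3(BJ)/def2-SVP in the gas phase of the dimethylcarbamoyl member lies 1.4 kcal/mol above that of the 1,3-dioxolan-2-yl member. The blind forecast of 2.5 kcal/mol for the gap by which the dimethylcarbamoyl member would lie below the other, both barriers taken in electronic energy above the reactant at its lowest located minimum at ωB97M-V/def2-TZVP//B3LYP-D3(BJ)/def2-SVP in the gas phase, came out 3.9 kcal/mol too large.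

How do the two transition states compare? The varied group stands on C2. The bond to ask about is C8-C2, the one that breaks at that atom. The bond orders are of Wiberg's kind, in the IAO basis, at B3LYP-D3(BJ)/def2-SVP. At the saddle point, the two members are about the same in the C8-C2 distance and the share of its change in bond order that C8-C2 has made, all at the transition state.

How far along the path does each saddle point stand? The transition state is central in both members.

Where does the step end? Both products, `[CH2:8]=[C:5](/[N:6]=[CH:2]/C1OCCO1)OC` and `[CH2:8]=[C:5](/[N:6]=[CH:2]/C(=O)N(C)C)OC`, are open chains carrying a methylene on C5 and a double bond N6-C2. The calculation shows that the reaction energy in electronic energy between the separate, relaxed molecules of the two sides at ωB97M-V/def2-TZVP//B3LYP-D3(BJ)/def2-SVP in the gas phase for the 1,3-dioxolan-2-yl member, 9.1 kcal/mol, and that for the dimethylcarbamoyl member, 8.3 kcal/mol, are about the same.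

How far does the gap hang on the method? For the geometry step itself, the barrier in electronic energy above the reactant at its lowest located minimum at B3LYP-D3(BJ)/def2-SVP in the gas phase for the 1,3-dioxolan-2-yl member, 38.1 kcal/mol, and that for the dimethylcarbamoyl member, 37.1 kcal/mol, are about the same.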